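`[F:5][C:2][F:1].CC(C)(c1ccoc1)[C:7]#[CH:4]`

The carbene carbon C2 carries two fluorines, F5 and F1, and nothing else. The alkyne end C4 carries one hydrogen. Its neighbour C7 is tied to a carbon that bears two methyl groups and a furan ring. The reaction as drawn is `[F:5][C:2][F:1].CC(C)(c1ccoc1)[C:7]#[CH:4]>>CC(C)(c1ccoc1)[C:7]1=[CH:4][C@:2]1([F:5])[F:1]`.

The step drawn here, read from left to right, is an addition of a singlet carbene to an alkyne (a cyclopropene forms).

Two bonds form, C2-C4 and C2-C7. The product is drawn with a three-membered ring that has one double bond in it.

The forecaster reasoned that lone pairs on the two fluorines would feed the empty orbital on C2 and tame the carbene. Bending the fluorines back to let that orbital reach the triple bond should then cost energy. An alkyne should also be a poorer partner than an alkene, with its pi bond held tighter. The forecaster judged that the group on C7 would hardly change the electronic demand. On the product side, the forecaster reasoned that two new carbon-carbon bonds made from a high-energy carbene would release plenty of energy. The forecaster expected a clearly exothermic step that would give less than addition to an alkene.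

Now for the climb itself: what follows is electronic energy at ωB97M-V/def2-TZVP on geometries from B3LYP-D3(BJ)/def2-SVP in the gas phase, with each barrier counted from the separated molecules, wherever nothing else is named. The calculation gives a barrier of 12.3 kcal/mol in electronic energy above the separated molecules at ωB97M-V/def2-TZVP//B3LYP-D3(BJ)/def2-SVP in the gas phase. On the height of that climb, the blind forecast of 12.0 kcal/mol for the barrier in electronic energy above the separated molecules at ωB97M-V/def2-TZVP//B3LYP-D3(BJ)/def2-SVP in the gas phase proved 0.3 kcal/mol too low, which counts as a hit.

The two molecules can also be treated as already sitting together, and that moves the starting point of the count. The same saddle point then has a barrier of 14.9 kcal/mol in electronic energy above the complex of the two partners at ωB97M-V/def2-TZVP//B3LYP-D3(BJ)/def2-SVP in the gas phase.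

The method that made the structures draws its own gap between those two starting points. Counted from the complex of the two partners the barrier in electronic energy at B3LYP-D3(BJ)/def2-SVP in the gas phase is 4.3 kcal/mol higher than counted from the separated molecules. One caution: in a basis of this size each partner borrows the other's basis functions once the two are close, which lowers the complex and the transition state by a few kcal/mol against the separated molecules (basis-set superposition).

Now hold the structures fixed and change only the method for the energy. One set of structures, the saddle point and the minima on both sides as optimised at B3LYP-D3(BJ)/def2-SVP, gives a barrier in electronic energy above the separated molecules in the gas phase of 5.7 kcal/mol at B3LYP-D3(BJ)/def2-SVP, 4.1 kcal/mol at B3LYP-D3(BJ)/6-31G(d), 7.3 kcal/mol at M06-2X/6-31G(d), 10.4 kcal/mol at M06-2X/def2-TZVP and 12.3 kcal/mol at ωB97M-V/def2-TZVP. Measured against the method that made the structures, the changes run both ways. In one direction, going from B3LYP-D3(BJ)/def2-SVP to B3LYP-D3(BJ)/6-31G(d)//B3LYP-D3(BJ)/def2-SVP, in electronic energy in the gas phase, lowers the barrier, counted from the separated molecules, by 1.6 kcal/mol. In the other, going from B3LYP-D3(BJ)/def2-SVP to M06-2X/6-31G(d)//B3LYP-D3(BJ)/def2-SVP, in electronic energy in the gas phase, raises the barrier, counted from the separated molecules, by 1.6 kcal/mol. Keeping that direction, going from B3LYP-D3(BJ)/def2-SVP to M06-2X/def2-TZVP//B3LYP-D3(BJ)/def2-SVP, in electronic energy in the gas phase, raises the barrier, counted from the separated molecules, by 4.7 kcal/mol.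

That leaves where the step leads. The path ends with a reaction energy that comes to -47.5 kcal/mol in electronic energy between the minima at the two ends of the path at ωB97M-V/def2-TZVP//B3LYP-D3(BJ)/def2-SVP in the gas phase. The same two minima also carry a reaction energy that comes to -52.9 kcal/mol in electronic energy between the minima at the two ends of the path at B3LYP-D3(BJ)/def2-SVP in the gas phase. The relaxed molecules show a reaction energy that comes to -50.9 kcal/mol in electronic energy between the separate, relaxed molecules of the two sides at ωB97M-V/def2-TZVP//B3LYP-D3(BJ)/def2-SVP in the gas phase. The blind forecast of -45.0 kcal/mol for the reaction energy in electronic energy between the separate, relaxed molecules of the two sides at ωB97M-V/def2-TZVP//B3LYP-D3(BJ)/def2-SVP in the gas phase proved 5.9 kcal/mol too high.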